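What is actually drawn? In `CC/[CH:5]=[N+:8](/C)[CH2-:4]`, C5 carries an ethyl group and a hydrogen and is double-bonded to N8; N8 has a formal plus charge and carries a methyl group; C4, also on N8, is a methylene end with a formal minus charge. In `CO[C:9]#[CH:3]`, the triple bond joins C9, which carries the methoxy group, to C3, which carries a hydrogen. Each molecule has one substituted reacting carbon and one unsubstituted reacting carbon: C5 opposite C4, C9 opposite C3.

Nothing decides the pairing on the page. C5 has to meet either C9 or C3, and C4 takes the carbon that remains. Pairing the two substituted carbons gives `CC/[CH:5]=[N+:8](/C)[CH2-:4].CO[C:9]#[CH:3]>>CC[C@H:5]1[N:8](C)[CH2:4][CH:3]=[C:9]1OC`: C5-C9 forms, C4-C3 forms, and the product `CC[C@@H:5]1[C:9](OC)=[CH:3][CH2:4][N:8]1C` has a ring of five atoms in which the methoxy carbon C9 is joined directly to C5, the carbon with the ethyl group. Pairing C5 with the unsubstituted C3 gives `CC/[CH:5]=[N+:8](/C)[CH2-:4].CO[C:9]#[CH:3]>>CC[C@@H:5]1[N:8](C)[CH2:4][C:9](OC)=[CH:3]1`: C5-C3 forms, C4-C9 forms, and in `CC[C@H:5]1[CH:3]=[C:9](OC)[CH2:4][N:8]1C` the ring of five atoms has C9 joined to the methylene carbon C4. In both products C5-N8 drops to a single bond, and a double bond remains between C9 and C3.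

Drawings give two new bonds per path and stop there. The questions ahead need a yardstick: bond orders are Wiberg bond orders in the IAO basis, at B3LYP-D3(BJ)/def2-SVP. What has to be known? How far has each new bond come at its transition state? Can either bond of a pair be said to lead? How high is each barrier, and how do the two products compare in energy?

In the calculation, the reacting atoms at each transition state form a ring of five atoms. Take the substituted carbon at substituted carbon path and ask for its two new bonds: C5-C9 has covered 17% of the way to its product bond order at the transition state of the substituted carbon at substituted carbon path, and C4-C3 has covered 13% of the way to its product bond order. Is that difference enough to call one bond the leader? C5-C9 and C4-C3 are about equally far along at the transition state of the substituted carbon at substituted carbon path.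

The same two questions go to the rival path. Here C5-C3 has covered 12% of the way to its product bond order at the transition state of the substituted carbon at unsubstituted carbon path, and C4-C9 has covered 17% of the way to its product bond order. Does this pair separate? C4-C9 and C5-C3 are about equally far along at the transition state of the substituted carbon at unsubstituted carbon path. And where on the path do these saddle points stand? The transition state is early in both paths.

Heights come next, and a sceptic wants the convention stated beforehand: read every energy as electronic energy at ωB97M-V/def2-TZVP on geometries from B3LYP-D3(BJ)/def2-SVP in the gas phase unless the sentence names something else, and every barrier as measured from the separated molecules. Set side by side, the barrier in electronic energy above the separated molecules at ωB97M-V/def2-TZVP//B3LYP-D3(BJ)/def2-SVP in the gas phase on the substituted carbon at substituted carbon path, 1.2 kcal/mol, and that on the substituted carbon at unsubstituted carbon path, 1.1 kcal/mol, are about the same. How wide is the gap between them? The barrier in electronic energy above the separated molecules at ωB97M-V/def2-TZVP//B3LYP-D3(BJ)/def2-SVP in the gas phase of the substituted carbon at unsubstituted carbon path and that of the substituted carbon at substituted carbon path lie 0.1 kcal/mol apart, which counts as about the same. What verdict can be drawn from that? The substituted carbon at unsubstituted carbon path and the substituted carbon at substituted carbon path lie too close to name a winner.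

Do the two saddle points differ in their overall progress? In the calculation, the two paths are about the same in the mean share of their change in bond order that the two forming bonds have made and the synchronicity, all at the transition state. What differs is what the drawings showed: C9 is joined to C5 on one path and to C4 on the other. Does that difference in connection show in the energies of the products? The reaction energy in electronic energy between the separate, relaxed molecules of the two sides at ωB97M-V/def2-TZVP//B3LYP-D3(BJ)/def2-SVP in the gas phase on the substituted carbon at substituted carbon path, -97.5 kcal/mol, and that on the substituted carbon at unsubstituted carbon path, -96.5 kcal/mol, are about the same.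

One check remains, at the level that supplied the geometries. There, the barrier in electronic energy above the separated molecules at B3LYP-D3(BJ)/def2-SVP in the gas phase on the substituted carbon at substituted carbon path, -1.3 kcal/mol, and that on the substituted carbon at unsubstituted carbon path, -1.2 kcal/mol, are about the same.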